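Read the groups off the reacting atoms in `FC(F)[C:8]#[N+:5][S-:7].C/[CH:1]=[N:3]/c1ccc([N+](=O)[O-])cc1>>C[C@H:1]1[C:8](C(F)F)=[N:5][S:7][N:3]1c1ccc([N+](=O)[O-])cc1`: C8 carries a difluoromethyl group, C1 carries a methyl group and one hydrogen, and N3 carries a phenyl ring with a nitro group para to the nitrogen. The step drawn here, read from left to right, is a 1,3-dipolar cycloaddition of a nitrile sulfide to an imine. This way round is one of two ways in which these two partners could add; calculation alone does not settle which way such partners take in an experiment. The reacting part of the left partner, `FC(F)[C:8]#[N+:5][S-:7]`, is an open chain of three heavy atoms, C8, N5 and S7. C8 is joined to N5 by a triple bond, and N5 is joined to S7 by a single bond. N5 bears a formal plus charge and S7 a formal minus charge, with S7 at the end of the chain. The other partner, `C/[CH:1]=[N:3]/c1ccc([N+](=O)[O-])cc1`, is neutral, and its reacting part is the double bond between C1 and N3. The product, `C[C@H:1]1[C:8](C(F)F)=[N:5][S:7][N:3]1c1ccc([N+](=O)[O-])cc1`, is one neutral molecule with a five-membered ring made up of C1, C8, N5, S7 and N3. Two bonds form: C8-C1 joins the two carbons, and S7-N3 joins the sulfur to the imine nitrogen. No bond breaks outright. C1-N3 drops to a single bond. C8-N5, a triple bond on the left, is drawn as a double bond in the ring. The formal charges on N5 and S7 are gone on the product side. C1 now bears four different groups, namely its methyl group, its hydrogen, C8 and N3, and the product is drawn with one configuration at that carbon. The geometries come from B3LYP-D3(BJ)/def2-SVP and stay the same at both levels; by reaction energy is meant the difference between the separate, relaxed molecules of the two sides; all energies are electronic energies in the gas phase. From M06-2X/def2-TZVP to ωB97M-V/def2-TZVP this step's reaction energy goes from -38.2 kcal/mol to -42.5 kcal/mol: a shift of -4.3 kcal/mol. In this class, with 71 steps counted, the shift has its median at -4.5 kcal/mol; -5.2 kcal/mol to -3.7 kcal/mol holds eight of ten; not among those counted, this step lies inside that span. For a further step in this class, take 4.5 kcal/mol off the value at M06-2X/def2-TZVP, and the result estimates that step's reaction energy at ωB97M-V/def2-TZVP; 0.8 kcal/mol is the margin (how far that span reaches from its median); what the margin covers is the shift's spread among the counted steps, not the error of either level. This step by the rule: -38.2 kcal/mol less 4.5 kcal/mol comes to -42.7 kcal/mol; at ωB97M-V/def2-TZVP the calculation gives -42.5 kcal/mol; the two values lie 0.2 kcal/mol apart, inside the margin; taken over unchanged, the value at M06-2X/def2-TZVP would lie 4.3 kcal/mol from the one at ωB97M-V/def2-TZVP.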